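The two reactions are drawn as `FC(F)(F)[C:1]1=[CH:8][C@@H:2](C2CC2)[O:7]1>>FC(F)(F)[C:1](/[CH:8]=[CH:2]/C1CC1)=[O:7]` for the cyclopropyl member and `FC(F)(F)[C:1]1=[CH:8][C@@H:2](c2ccc(Br)cc2)[O:7]1>>FC(F)(F)[C:1](/[CH:8]=[CH:2]/c1ccc(Br)cc1)=[O:7]` for the 4-bromophenyl member. Taken from left to right as drawn, the one reaction is a four-electron ring opening of a 2H-oxete and so is the other. One group separates the two structures: C2 carries a cyclopropyl group in the cyclopropyl member and a 4-bromophenyl group in the 4-bromophenyl member. The cyclopropyl group is joined to C2 through a carbon of its three-membered ring; the 4-bromophenyl group is joined through a carbon of its benzene ring, with the bromine on the ring carbon opposite. The left-hand side of each reaction is a four-membered ring of O7, C1, C8 and C2. In that ring C1 bears the trifluoromethyl group and a double bond to C8, and C2 is a stereocentre bonded to O7. The right-hand side of each reaction is an open chain: C1 and O7 make up a carbonyl group, and C8 and C2 make up a carbon-carbon double bond drawn trans. In both members the O7-C2 bond breaks, which opens the ring and removes the stereocentre. The O7-C1 bond rises to a double bond, the C8-C2 bond rises to a double bond, and the C1-C8 bond drops to a single bond. On the left-hand side the changed group stands on C2, an atom of the ring that loses its bond to O7. On the right-hand side it stands on the same atom, now one end of the double bond to C8. In the solvent model no structure is relaxed again: reactants and products stand as optimised in the gas phase; lower means more negative or less positive, and a lower member is named only where the two differ by more than 1.0 kcal/mol; for both members the reaction energy is taken between the reactant and the product, each at its lowest located minimum, right-hand side less left-hand side; the reaction energies compared are electronic ones, from the single level B3LYP-D3(BJ)/def2-SVP. The reaction energies in the gas phase are -30.8 kcal/mol (the cyclopropyl member) and -33.3 kcal/mol (the 4-bromophenyl member): the 4-bromophenyl member is lower in reaction energy by 2.5 kcal/mol. The cyclopropyl member has a reaction energy of -31.5 kcal/mol in a conductor-like polarizable continuum model of toluene, the 4-bromophenyl member one of -33.9 kcal/mol; the difference comes to 2.4 kcal/mol, and the lower value belongs to the 4-bromophenyl member. On paper, the 4-bromophenyl member's reaction forwards and the cyclopropyl member's backwards add up to an exchange, whose energy is the 4-bromophenyl member's reaction energy less the cyclopropyl member's. The step from the gas phase to the conductor-like model of toluene changes the reaction energy of the cyclopropyl member by -0.7 kcal/mol and that of the 4-bromophenyl member by -0.6 kcal/mol: the difference goes from -2.5 kcal/mol to -2.4 kcal/mol, a change of 0.1 kcal/mol. The count for this class covers 368 pairs built from 264 reactions: the median sizes are 0.5 kcal/mol for the shift of a reaction energy and 0.3 kcal/mol for the change of a difference; in eight pairs out of ten the change stays at 0.6 kcal/mol or less; a lower member can be named in the gas phase in 303 pairs: in the conductor-like model of toluene the same member is lower in 295, the other in none, and the call is too close in 8; this pair is part of that count. For a pair of the class that was not counted, no correction is applied: the difference in the gas phase is taken over in the conductor-like model of toluene, and eight times out of ten that misses by 0.6 kcal/mol or less; in 295 of the 303 ranked pairs the lower member stays the same; the 0.3 kcal/mol of a difference compares with 0.5 kcal/mol for a reaction energy on its own: larger, though not double; agreement between the two settings is counted; the accuracy of the continuum model is a separate matter. Held against that rule, this pair's difference changes by 0.1 kcal/mol, within the rule's 0.6 kcal/mol; and the 4-bromophenyl member keeps the lower reaction energy from the gas phase to the conductor-like model of toluene.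

How often such an estimate holds was counted on some computed cases of the class; for further cases it may hold less often.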